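I start with the two molecules as drawn. One is `CC(C)[C:5]#[N+:7][O-:9]`: C5 carries an isopropyl group and a triple bond to N7, N7 bears the formal positive charge, and O9 bears the negative one. The other is `CO/[CH:4]=[CH:2]/C`: C4 carries a methoxy group, C2 carries a methyl group, and a double bond joins them.

Now the product, `CO[C@H:4]1[C:5](C(C)C)=[N:7][O:9][C@@H:2]1C`. I read the connections. C5-C4 forms. O9-C2 forms. That closes a five-membered ring in the product, made of C4, C5, N7, O9 and C2. C5-N7 drops to a double bond. C4-C2 drops to a single bond. So the carbon with the methoxy group ends up next to the carbon with the isopropyl group, and the oxygen ends up on the carbon with the methyl group. At the saddle point the reacting atoms form a ring of five atoms.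

I need an energy convention before I go on: energies are given in electronic energy at B3LYP-D3(BJ)/def2-SVP in the gas phase, unless something else is named, and a barrier is counted from the separated molecules. The saddle point and the minima on both sides were optimised at B3LYP-D3(BJ)/def2-SVP. Every other level is a single point on those geometries.

My questions are plain. What does each change of level do to the barrier of this step? And how high is the barrier at each one?

I take the shifts in order and begin with the other basis sets under the same name. Set against B3LYP-D3(BJ)/def2-SVP, B3LYP-D3(BJ)/6-31G(d)//B3LYP-D3(BJ)/def2-SVP lowers the barrier, counted from the separated molecules, by 1.3 kcal/mol, both in electronic energy in the gas phase. I commit to that and move on. Set against B3LYP-D3(BJ)/def2-SVP, B3LYP-D3(BJ)/def2-TZVP//B3LYP-D3(BJ)/def2-SVP raises the barrier, counted from the separated molecules, by 3.7 kcal/mol, both in electronic energy in the gas phase.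

Next come the two levels of the second family. Set against B3LYP-D3(BJ)/def2-SVP, PBE0-D3(BJ)/def2-SVP//B3LYP-D3(BJ)/def2-SVP moves the barrier, counted from the separated molecules, by 0.7 kcal/mol, which counts as about the same, both in electronic energy in the gas phase. Then its partner. Set against B3LYP-D3(BJ)/def2-SVP, PBE0-D3(BJ)/def2-TZVP//B3LYP-D3(BJ)/def2-SVP raises the barrier, counted from the separated molecules, by 3.7 kcal/mol, both in electronic energy in the gas phase.

One level is left. Set against B3LYP-D3(BJ)/def2-SVP, ωB97X-D/def2-TZVP//B3LYP-D3(BJ)/def2-SVP raises the barrier, counted from the separated molecules, by 7.9 kcal/mol, both in electronic energy in the gas phase.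

Now the barriers themselves, for this one saddle point: with the saddle point and the minima on both sides kept as optimised at B3LYP-D3(BJ)/def2-SVP, the barrier in electronic energy above the separated molecules in the gas phase comes to 11.4 kcal/mol at B3LYP-D3(BJ)/def2-SVP, 10.2 kcal/mol at B3LYP-D3(BJ)/6-31G(d), 15.1 kcal/mol at B3LYP-D3(BJ)/def2-TZVP, 12.1 kcal/mol at PBE0-D3(BJ)/def2-SVP, 15.2 kcal/mol at PBE0-D3(BJ)/def2-TZVP and 19.4 kcal/mol at ωB97X-D/def2-TZVP.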